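`N[C:1](=O)[NH:6]N[CH:8]=[O:4]`

N6-C8 and C1-O4 have to be made and N6-C1 has to be broken in `N[C:1](=O)[NH:6]N[CH:8]=[O:4]>>N[C:1](=O)[O:4][CH:8]1N[NH:6]1`. A class means here the same pattern of bonds that form, break or change their order, between the same elements; its members are steps of two public data sets, computed anew.

What is the reactant? It is an open chain with two carbonyl carbons, linked through two nitrogens that are bonded to each other. C1 carries an amino group and its own doubly bonded oxygen, and it is bonded to N6. N6 carries one hydrogen and is bonded to a second nitrogen, which has no label and also carries one hydrogen. That unlabelled nitrogen is bonded to C8, the carbon of a formyl group. C8 carries one hydrogen and a double bond to O4.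

Which atoms become partners? N6-C8 forms between two atoms that the unlabelled nitrogen separates in the reactant. C1-O4 forms between the carbon that holds N6 and the oxygen of the formyl group. N6-C1 breaks, and C8-O4 drops to a single bond.

What shape do the changing bonds trace? At the saddle point the reacting atoms N6, C8, O4 and C1 form a ring of four atoms.

What is new in the product? It holds a three-membered ring of C8, N6 and the unlabelled nitrogen, and N6 still carries its hydrogen. C8 bears one hydrogen, both ring nitrogens and a single bond to O4. C1 is bonded to O4 in place of N6, beside its amino group and its doubly bonded oxygen.

Barriers from the minimum at the reactant end of the path, in electronic energy, in the gas phase, on geometries optimised at B3LYP-D3(BJ)/def2-SVP. At M06-2X/def2-TZVP this step's barrier is 74.0 kcal/mol, at ωB97M-V/def2-TZVP 74.0 kcal/mol: a move by 0.0 kcal/mol. In its class, 96 steps computed alike, the same change comes to -0.6 kcal/mol in the median and to between -2.4 kcal/mol and +0.5 kcal/mol in eight of ten: this step lies inside that span. Add the class's median to a barrier at M06-2X/def2-TZVP: in eight of ten or more of these steps the sum lay within 1.8 kcal/mol of the barrier at ωB97M-V/def2-TZVP; on a next step of the class allow for as much. For this step the sum is 73.4 kcal/mol and the barrier at ωB97M-V/def2-TZVP 74.0 kcal/mol: 0.6 kcal/mol apart, within the allowance; with nothing added the two barriers lie 0.0 kcal/mol apart; this step is itself among the 96 steps counted.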